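Start with what is drawn: `Br[C:9]([CH:1]=[CH2:6])=[CH2:4].CC(C)(C)OC[CH:2]=[O:7]>>CC(C)(C)OC[C@@H:2]1[CH2:6][CH:1]=[C:9](Br)[CH2:4][O:7]1`. Bromine sits on C9, next to the terminal carbon C4 and to C1, and C1 carries the other terminal carbon C6. The aldehyde carbon C2 carries O7, one hydrogen and the tert-butoxymethyl group.

As drawn, from left to right, this step is a hetero-Diels-Alder reaction of a diene with a heterodienophile.

What has to change? C6-C2 forms and C4-O7 forms. The product ring has six atoms, and O7 is one of them. C2-O7 drops to a single bond, as do C6-C1 and C9-C4, and C1-C9 rises to a double bond. The bromine stays on C9.

How hard should that be, judged from the structures alone? The forecaster reasoned that an aldehyde carbonyl is a poor partner in this kind of step. It judged the group on C2 to give the carbonyl no real activation. It thought the diene would be only modestly activated. The forecaster expected the bromine at C9 to do little to help and even to retard the step slightly. The forecaster concluded that the step would face a hard climb. The energy of the product was a separate question. The forecaster argued that the new sigma bonds should put the product clearly below the reactants. It reasoned that losing the strong carbonyl pi bond should release less energy than an all-carbon case would.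

What must be fixed before any number can mean anything? Here the level is ωB97M-V/def2-TZVP//B3LYP-D3(BJ)/def2-SVP in the gas phase, energies are told in electronic energy and a barrier is measured from the separated molecules, save where something else is named.

How high is the saddle point on those terms? The calculation gives a barrier of 25.1 kcal/mol in electronic energy above the separated molecules at ωB97M-V/def2-TZVP//B3LYP-D3(BJ)/def2-SVP in the gas phase.

The blind forecast of 27.0 kcal/mol for the barrier in electronic energy above the separated molecules at ωB97M-V/def2-TZVP//B3LYP-D3(BJ)/def2-SVP in the gas phase turned out 1.9 kcal/mol too high, which counts as a hit.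

What does the same saddle point give under other methods? With the saddle point and the minima on both sides kept as optimised at B3LYP-D3(BJ)/def2-SVP, the barrier in electronic energy above the separated molecules in the gas phase comes to 18.4 kcal/mol at B3LYP-D3(BJ)/def2-SVP, 16.7 kcal/mol at PBE0-D3(BJ)/def2-SVP, 20.4 kcal/mol at PBE0-D3(BJ)/def2-TZVP, 22.0 kcal/mol at ωB97X-D/def2-SVP and 25.1 kcal/mol at ωB97M-V/def2-TZVP.

Each departure from the method of the geometry deserves a separate look. From B3LYP-D3(BJ)/def2-SVP to PBE0-D3(BJ)/def2-SVP//B3LYP-D3(BJ)/def2-SVP the barrier, counted from the separated molecules, falls by 1.7 kcal/mol; both barriers are in electronic energy in the gas phase. Next, from B3LYP-D3(BJ)/def2-SVP to PBE0-D3(BJ)/def2-TZVP//B3LYP-D3(BJ)/def2-SVP the barrier, counted from the separated molecules, rises by 2.0 kcal/mol; both barriers are in electronic energy in the gas phase. Then, from B3LYP-D3(BJ)/def2-SVP to ωB97X-D/def2-SVP//B3LYP-D3(BJ)/def2-SVP the barrier, counted from the separated molecules, rises by 3.6 kcal/mol; both barriers are in electronic energy in the gas phase.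

Does the surrounding medium change the answer? At B3LYP-D3(BJ)/def2-SVP, in electronic energy, a conductor-like polarizable continuum model of acetonitrile in place of the gas phase raises the barrier, counted from the separated molecules, by 1.9 kcal/mol. Next, at B3LYP-D3(BJ)/def2-SVP, in electronic energy, the SMD (solvation model based on density) continuum model of acetonitrile in place of the gas phase raises the barrier, counted from the separated molecules, by 1.5 kcal/mol. Then, at B3LYP-D3(BJ)/def2-SVP, in electronic energy, a conductor-like polarizable continuum model of toluene in place of the gas phase raises the barrier, counted from the separated molecules, by 1.1 kcal/mol.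

Where does the step lead? The path ends at a reaction energy of -25.5 kcal/mol in electronic energy between the minima at the two ends of the path at ωB97M-V/def2-TZVP//B3LYP-D3(BJ)/def2-SVP in the gas phase. The same path has a reaction energy of -23.5 kcal/mol in electronic energy between the minima at the two ends of the path at B3LYP-D3(BJ)/def2-SVP in the gas phase. The separate molecules give a reaction energy of -30.4 kcal/mol in electronic energy between the separate, relaxed molecules of the two sides at ωB97M-V/def2-TZVP//B3LYP-D3(BJ)/def2-SVP in the gas phase.

The blind forecast of -21.0 kcal/mol for the reaction energy in electronic energy between the separate, relaxed molecules of the two sides at ωB97M-V/def2-TZVP//B3LYP-D3(BJ)/def2-SVP in the gas phase turned out 9.4 kcal/mol too high. The transition state computed for this step is the exo one.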